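`C[C:2](C)=[C:7](N)[N:1]=[C:5](N)N`

Two methyl groups sit on C2. One amino group sits on C7, two amino groups sit on C5, and N1 stands between C7 and C5. The chain therefore runs C2, C7, N1, C5, with a double bond at each end of it and the single bond C7-N1 in the middle. The step as drawn is `C[C:2](C)=[C:7](N)[N:1]=[C:5](N)N>>C[C:2]1(C)[C:5](N)(N)[N:1]=[C:7]1N`.

What must change between the two sides? C5-C2 forms, and it is the only new bond; no bond breaks. C7-C2 drops to a single bond, C5-N1 drops to a single bond, and C7-N1 rises to a double bond. The drawn product has a four-membered ring made of C2, C5, N1 and C7. In it C2 is bonded to four carbons, and C5 holds both of its amino groups on a saturated carbon.

What should all this cost? The forecaster reasoned that the amino group on C7 would push electron density onto C2 and that C5 would be the electrophilic end. It expected C2 to attack C5 in a push-pull closure. It argued that this polarization would soften the cost of the closure only a little. The forecaster judged that two conjugated double bonds and the delocalized system around C5 would be sacrificed and that a four-membered ring would have to be built. The forecaster concluded that these costs would set the height of the barrier. Such a product should lie much higher in energy than the reactant, and the transition state should resemble it closely. The forecaster expected a single concerted event with bond formation and rotation occurring together and no intermediate.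

Now the path itself. What follows is electronic energy at B3LYP-D3(BJ)/def2-SVP in the gas phase wherever nothing else is named, with each barrier counted from the minimum at the reactant end of the path. By bond order is meant the Wiberg bond order in the IAO basis, by charge the IAO charge.

What do the two closing carbons look like at the top of the climb? 41% into the stretch of the path in which the bonds change, the electronic energy at B3LYP-D3(BJ)/def2-SVP in the gas phase stands at 40.8 kcal/mol above the minimum at the reactant end of the path; C5-C2 is 2.21 Å long (bond order 0.38).

How high is that top, counted as a barrier? The calculation gives a barrier of 40.8 kcal/mol in electronic energy above the minimum at the reactant end of the path at B3LYP-D3(BJ)/def2-SVP in the gas phase. Beside it stands a barrier of 41.4 kcal/mol in electronic energy above the minimum at the reactant end of the path at ωB97M-V/def2-TZVP//B3LYP-D3(BJ)/def2-SVP in the gas phase. For the height of the climb, the blind forecast of 33.0 kcal/mol for the barrier in electronic energy above the minimum at the reactant end of the path at B3LYP-D3(BJ)/def2-SVP in the gas phase was 7.8 kcal/mol too low.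

Where on the path does the transition state lie? The transition state lies at 41% of the stretch of the path in which the bonds change. The blind forecast that the transition state would be late does not hold: judged by how far the bond changes have come, the transition state is central.

How many stages does the path have between its two ends? The forecast that the path would run in one stage holds: the path runs in one stage.

Beyond the top, C5-C2 remains the bond to watch. What does it look like close to where the bond changes run out? 99% into the stretch of the path in which the bonds change, the electronic energy at B3LYP-D3(BJ)/def2-SVP in the gas phase stands at 24.1 kcal/mol above the minimum at the reactant end of the path; C5-C2 is 1.69 Å long (bond order 0.83). The point at 99% of that stretch is not the path's end: its energy stands 8.0 kcal/mol above the minimum at the product end of the path. The step has a reaction energy in electronic energy between the minima at the two ends of the path at B3LYP-D3(BJ)/def2-SVP in the gas phase that comes to 16.1 kcal/mol.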